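A: Start with the reactant, `COc1cccc([C@H:1](C)/[CH:3]=[CH:9]\[CH:5]=[CH2:7])c1`. C1 is a saturated carbon. It carries H1, a methyl group, an aryl ring with a methoxy group meta to the point of attachment, and the open chain. Next to it stands C3, double-bonded to C9. C9 is joined by a single bond to C5, and C5 is double-bonded to the methylene end, C7.

B: So the four chain carbons hold two double bonds with a single bond between them. What has to change?

A: The H1-C1 bond breaks and the H1-C7 bond forms. C1-C3 rises to a double bond and C9-C5 rises to a double bond, while C3-C9 drops to a single bond and C5-C7 drops to a single bond.

B: Where do the two paths part, if they share that reactant?

A: They change the same bonds and part in the drawn product. The EZ-alkenes path ends at `COc1cccc(/[C:1](C)=[CH:3]/[CH:9]=[CH:5]\[CH3:7])c1`, and the ZZ-alkenes path ends at `COc1cccc(/[C:1](C)=[CH:3]\[CH:9]=[CH:5]/[CH3:7])c1`.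

B: Read those two for me.

A: In both, the chain is cis across C9-C5. Across C1-C3 they differ. The EZ-alkenes product has the aryl ring trans to C9 and the methyl group cis to it. The ZZ-alkenes product has the aryl ring cis to C9 and the methyl group trans to it.

B: What would one make of that from the structures alone?

A: The forecaster reasoned that one group on C1 would have to point inward at the transition state, while the other would stay outward, though it mistakenly had the inward group pointing toward the hydrogen on C9 rather than toward the C7 end of the chain. It reasoned that the inward group would end up cis to C9. On the EZ-alkenes path that group would be the methyl group, and on the ZZ-alkenes path it would be the aryl ring. The forecaster thought that the ring in that inward slot would push the barrier up. It judged that the meta methoxy group would alter the ring's electronic character very little. It assumed that any conjugation of the ring with the forming double bond would be open to both paths. The forecaster expected that the EZ-alkenes path would have the lower barrier.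

B: Now the barriers.

A: Unless the sentence names something else, read every energy as electronic energy at ωB97M-V/def2-TZVP on geometries from B3LYP-D3(BJ)/def2-SVP in the gas phase and every barrier as measured from the reactant at its lowest located minimum. The blind forecast that the EZ-alkenes path would have the lower barrier does not hold: the barrier in electronic energy above the reactant at its lowest located minimum at ωB97M-V/def2-TZVP//B3LYP-D3(BJ)/def2-SVP in the gas phase on the EZ-alkenes path, 37.6 kcal/mol, and that on the ZZ-alkenes path, 38.1 kcal/mol, are about the same.

B: How wide is the gap between them?

A: The barrier in electronic energy above the reactant at its lowest located minimum at ωB97M-V/def2-TZVP//B3LYP-D3(BJ)/def2-SVP in the gas phase of the ZZ-alkenes path and that of the EZ-alkenes path lie 0.5 kcal/mol apart, which counts as about the same.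

B: Does that single out one path?

A: The EZ-alkenes path and the ZZ-alkenes path lie too close to name a winner.

B: And the two dienes at the far end of each path?

A: The calculation has a reaction energy of -4.4 kcal/mol in electronic energy between the reactant and the product, each at its lowest located minimum at ωB97M-V/def2-TZVP//B3LYP-D3(BJ)/def2-SVP in the gas phase on the EZ-alkenes path. Next comes a reaction energy of -4.8 kcal/mol in electronic energy between the reactant and the product, each at its lowest located minimum at ωB97M-V/def2-TZVP//B3LYP-D3(BJ)/def2-SVP in the gas phase on the ZZ-alkenes path.

B: Set those side by side.

A: The reaction energy in electronic energy between the reactant and the product, each at its lowest located minimum at ωB97M-V/def2-TZVP//B3LYP-D3(BJ)/def2-SVP in the gas phase on the EZ-alkenes path, -4.4 kcal/mol, and that on the ZZ-alkenes path, -4.8 kcal/mol, are about the same.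

B: What of the transition states themselves?

A: By bond order is meant the Wiberg bond order in the IAO basis, at B3LYP-D3(BJ)/def2-SVP. The transition state is central in both paths.

B: Take H1 in transit between C1 and C7 on the EZ-alkenes path.

A: H1-C1 and H1-C7 are about equally far along at the EZ-alkenes transition state.

B: And the same hydrogen on the other path?

A: H1-C1 and H1-C7 are about equally far along at the ZZ-alkenes transition state.

B: Do the two saddle points differ in how the transfer has run, once they are set side by side?

A: The two paths are about the same in the mean share of their change in bond order that the two forming and breaking bonds have made, the share of its change in bond order that H1-C7 has made, the share of its change in bond order that H1-C1 has made and the synchronicity, all at the transition state.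

B: One last check: what are the two barriers at the level that supplied the geometries?

A: The barrier in electronic energy above the reactant at its lowest located minimum at B3LYP-D3(BJ)/def2-SVP in the gas phase on the EZ-alkenes path, 33.2 kcal/mol, and that on the ZZ-alkenes path, 33.7 kcal/mol, are about the same.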